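A: Start with the drawn molecule, `C[C@@H:5]1[C:6](=O)[CH2:4][CH2:7]1`. It is a ring of four carbons. C6 is the carbonyl carbon. C5 next to it carries a methyl group and one hydrogen. C4 and C7 are the two methylene carbons, C4 joined to C6 and C7 joined to C5.

B: And the products?

A: They are `C[CH:5]=[C:6]=O` and `[CH2:4]=[CH2:7]`. The ring splits across two opposite sides. C5-C7 breaks and C4-C6 breaks. C5-C6 rises to a double bond, and C7-C4 rises to a double bond as well.

B: What would one say from the structures alone?

A: A forecaster who saw no numbers worked it through. The forecaster reasoned that C4-C6 should stay intact longer, being the link to a carbonyl carbon that would stiffen on its way to the cumulated product. The forecaster thought that C5 would bear the stretching of C5-C7 with help from the methyl group and the neighbouring carbonyl. It therefore expected C5-C7 to change before C4-C6.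

B: In separate phases?

A: The forecaster pictured two stages within one passage over a single saddle point: the ring would open at C5-C7, and ethylene would be released only then. It also expected a late transition state that would look like the products. For the barrier, the forecaster argued that trading two sigma bonds for pi bonds would be costly, and that opening a small ring would give some of that cost back.

B: Then follow the path. Conventions, please.

A: For the energies, the level is B3LYP-D3(BJ)/def2-SVP in the gas phase and the energies are given in electronic energy, unless something else is named; a barrier is counted from the minimum at the reactant end of the path. For the bonds, by bond order is meant the Wiberg bond order in the IAO basis, by charge the IAO charge.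

B: Where do the two breaking bonds stand around the middle of the stretch?

A: Look at the gap between C5 and C7 and at the link from C4 to the carbonyl carbon: 51% into the stretch of the path in which the bonds change, the electronic energy at B3LYP-D3(BJ)/def2-SVP in the gas phase stands at 49.2 kcal/mol above the minimum at the reactant end of the path; C5-C7 is 2.48 Å long (bond order 0.47), C4-C6 is 1.61 Å long (0.78).

B: How high is the top?

A: The climb comes out as a barrier of 51.0 kcal/mol in electronic energy above the minimum at the reactant end of the path at B3LYP-D3(BJ)/def2-SVP in the gas phase. On the same geometries the second level yields a barrier of 55.5 kcal/mol in electronic energy above the minimum at the reactant end of the path at ωB97M-V/def2-TZVP//B3LYP-D3(BJ)/def2-SVP in the gas phase.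

B: And the estimate of the height?

A: The blind forecast of 55.0 kcal/mol for the barrier in electronic energy above the minimum at the reactant end of the path at B3LYP-D3(BJ)/def2-SVP in the gas phase lies 4.0 kcal/mol over the calculated value.

B: Where on the stretch does the top lie?

A: In the calculation, the transition state comes at 64% of the stretch of the path in which the bonds change. As to its position, the blind forecast that the transition state would be late does not hold: judged by how far the bond changes have come, the transition state is central.

B: What about the sequence of the two cleavages?

A: Each bond has its own midpoint: C5-C7 reaches half of its change at 49% of the stretch of the path in which the bonds change, and C4-C6 reaches half of its change at 68% of that stretch. Turning to the sequence: the blind forecast that C5-C7 would change before C4-C6 along the path holds: along the path C4-C6 lags behind C5-C7.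

B: Does the path divide into phases?

A: Concerning its shape, the forecast that the path would run in two stages does not hold: the path has a single stage.

B: Finish at the product end. What is left between the two fragments there?

A: Check both former ring bonds once more: 98% into the stretch of the path in which the bonds change, the electronic energy at B3LYP-D3(BJ)/def2-SVP in the gas phase stands at 38.8 kcal/mol above the minimum at the reactant end of the path; C5-C7 is 2.86 Å long (bond order 0.02), C4-C6 is 2.42 Å long (0.09).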